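Question: for the double hydrogen transfer from `[BH3-:9][NH3+:7]` to `COC/[N:4]=[CH:3]/c1ccccc1`, what does "the barrier" amount to, and from where is it counted?

Begin with the structures. In the donor, B9 and N7 are joined to each other; B9 carries H9 and a formal negative charge, N7 carries H7 and a formal positive charge. In the imine, C3 bears a phenyl ring and one hydrogen, and N4 bears a methoxymethyl group, with the oxygen one carbon away from N4. H9-C3 forms and B9-H9 breaks, H7-N4 forms and H7-N7 breaks. The products are `BN` and the amine `COCNCc1ccccc1`.

The forecaster reasoned that the polarity of the two hydrogens suits the two ends of the double bond. It reasoned that both transfers would go in the same step, so that no charge-separated intermediate would have to be paid for. The phenyl ring was expected to change the barrier hardly at all, and the methoxymethyl group was expected to slow proton acceptance mildly. The main cost should lie in stretching the bond from boron to hydrogen and in partly breaking the pi bond. For the reaction energy, the forecaster argued that dehydrogenating the donor would cost energy, but that saturating the imine would release more than that.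

A convention is needed before any energy: energies are given in electronic energy at ωB97M-V/def2-TZVP//B3LYP-D3(BJ)/def2-SVP in the gas phase, unless something else is named, and a barrier is counted from the separated molecules. With it, the saddle point stands at a barrier of 13.1 kcal/mol in electronic energy above the separated molecules at ωB97M-V/def2-TZVP//B3LYP-D3(BJ)/def2-SVP in the gas phase. The blind forecast of 22.0 kcal/mol for the barrier in electronic energy above the separated molecules at ωB97M-V/def2-TZVP//B3LYP-D3(BJ)/def2-SVP in the gas phase lies 8.9 kcal/mol over the calculated value. On the balance of the two sides, the blind forecast of -15.0 kcal/mol for the reaction energy in electronic energy between the separate, relaxed molecules of the two sides at ωB97M-V/def2-TZVP//B3LYP-D3(BJ)/def2-SVP in the gas phase lies 13.0 kcal/mol over the calculated value.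

Now the kind of energy. As the next rung, going from electronic energy to electronic energy with zero-point energy at B3LYP-D3(BJ)/def2-SVP in the gas phase lowers the barrier, counted from the separated molecules, by 1.8 kcal/mol. For the enthalpy, going from electronic energy to enthalpy at B3LYP-D3(BJ)/def2-SVP in the gas phase lowers the barrier, counted from the separated molecules, by 2.7 kcal/mol. With the harmonic entropy included, going from electronic energy to free energy (harmonic, 1 atm) at B3LYP-D3(BJ)/def2-SVP in the gas phase raises the barrier, counted from the separated molecules, by 9.2 kcal/mol. The treatment of low modes after Grimme lets each vibration's entropy lie between that of a harmonic oscillator and that of a free rotor, closer to the rotor the softer the vibration, while zero-point energy and enthalpy stay harmonic. With that treatment, going from electronic energy to free energy (low modes after Grimme, 1 atm) at B3LYP-D3(BJ)/def2-SVP in the gas phase raises the barrier, counted from the separated molecules, by 10.0 kcal/mol. Changing the standard state of the harmonic value leads to a barrier of 20.3 kcal/mol in free energy (harmonic, 1 M) above the separated molecules at ωB97M-V/def2-TZVP//B3LYP-D3(BJ)/def2-SVP in the gas phase.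

Finally the starting point of the count. The two partners form a complex, and the computed climb from there is a barrier of 23.1 kcal/mol in electronic energy above the complex of the two partners at ωB97M-V/def2-TZVP//B3LYP-D3(BJ)/def2-SVP in the gas phase. At the level of the geometry, counted from the complex of the two partners the barrier in electronic energy at B3LYP-D3(BJ)/def2-SVP in the gas phase is 12.8 kcal/mol higher than counted from the separated molecules. The depth of the complex is no sharp number here: in a double-zeta basis close partners borrow each other's basis functions, and that lowers both the complex and the transition state by a few kcal/mol against the separated molecules.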